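Two bonds decide this step, so find them in `[CH2:4]=[CH:5][C@@H:9]([O:8][C:2](=[CH2:7])OC)c1ccc(Br)cc1` right away: O8-C9 breaks and C7-C4 forms. What else has to happen? Follow the electrons around the chain of atoms. C2-O8 rises to a double bond, C7-C2 drops to a single bond, C5-C4 drops to a single bond, and C9-C5 rises to a double bond. You end up with `CO[C:2](=[O:8])[CH2:7][CH2:4]/[CH:5]=[CH:9]\c1ccc(Br)cc1`, in which C2 belongs to an ester group and the new double bond carries the bromophenyl ring on C9.

Where do you find the saddle point? The search was made at B3LYP-D3(BJ)/def2-SVP, and there the six reacting atoms form a ring, a chair. Two questions are open now. How high is the barrier, and how much does its number differ from level to level?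

For everything that comes next, unless something else is named, an energy here is an electronic energy at B3LYP-D3(BJ)/def2-SVP in the gas phase, and a barrier is counted from the reactant at its lowest located minimum. So, at the level of the optimisation, what do you have to climb? You meet a barrier in electronic energy above the reactant at its lowest located minimum at B3LYP-D3(BJ)/def2-SVP in the gas phase that comes to 19.8 kcal/mol. The saddle point and the minima on both sides now stay as optimised, and each further level is a single point on those structures. Change the basis set alone: what then? That single point brings a barrier in electronic energy above the reactant at its lowest located minimum at B3LYP-D3(BJ)/def2-TZVP//B3LYP-D3(BJ)/def2-SVP in the gas phase that comes to 18.8 kcal/mol. And the remaining level? There the calculation has a barrier in electronic energy above the reactant at its lowest located minimum at B3LYP/6-31G(d)//B3LYP-D3(BJ)/def2-SVP in the gas phase that comes to 21.4 kcal/mol.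

Now look at the two ends of the step, reactant and product. What does the reaction energy come to? At the level of the optimisation, you get a reaction energy of -37.9 kcal/mol in electronic energy between the separate, relaxed molecules of the two sides at B3LYP-D3(BJ)/def2-SVP in the gas phase. The single point with the changed basis set brings a reaction energy of -37.5 kcal/mol in electronic energy between the separate, relaxed molecules of the two sides at B3LYP-D3(BJ)/def2-TZVP//B3LYP-D3(BJ)/def2-SVP in the gas phase. The remaining level gives a reaction energy of -40.6 kcal/mol in electronic energy between the separate, relaxed molecules of the two sides at B3LYP/6-31G(d)//B3LYP-D3(BJ)/def2-SVP in the gas phase.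

Back to the barrier, then. What is the shift against the level of the optimisation? In electronic energy in the gas phase, the change from B3LYP-D3(BJ)/def2-SVP to B3LYP/6-31G(d)//B3LYP-D3(BJ)/def2-SVP raises the barrier, counted from the reactant at its lowest located minimum, by 1.6 kcal/mol.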